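`COC[C@@H:7]1[CH2:2][C:1](c2ccccc2)=[N:6]1`

Notes to self, starting with what hangs on the reacting atoms. C1 carries a phenyl group. C7 carries a methoxymethyl group and one hydrogen, and it is the one stereocentre of the reactant, `COC[C@@H:7]1[CH2:2][C:1](c2ccccc2)=[N:6]1`. C2 lies between C1 and C7 as a plain methylene, two hydrogens and no substituent. N6 has no group on it: its only neighbours are C1 and C7. The methoxy oxygen is not attached to C7 directly, since a methylene stands between them.

The reactant's small ring is four-membered, made of three carbons and one nitrogen. Going round it, the order is C1, C2, C7, N6, and back to C1. The one double bond of the ring lies between N6 and C1, so the phenyl group stands on a carbon of that double bond, and the methoxymethyl group stands on the saturated carbon attached to the nitrogen.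

This is one molecule rearranging, with no partner and no atom gained or lost. One bond breaks and none forms: C2-C7 breaks, and the ring opens there. In the same step, C2-C1 rises to a double bond, N6-C7 rises to a double bond, and C1-N6 drops to a single bond.

The product, `COC/[CH:7]=[N:6]/[C:1](c1ccccc1)=[CH2:2]`, is an open chain with its atoms in the order C7, N6, C1, C2. The methoxymethyl group stays on C7, which now keeps one hydrogen and has stopped being a stereocentre. The phenyl group stays on C1, an inner atom of the chain. C2 ends as the terminal methylene, still with no substituent. N6 still carries no group and stands between C7 and C1.

As drawn, this reaction is a four-electron ring opening of a 1-azetine; a card of that class is counted over 34 such reactions that we have computed ourselves, each with a path that joins its two ends; all of them are computed here along the path that forms the new stereogenic double bond in the (E) form, and start from a 2-phenyl-1-azetine with a group at position 4 or a 1-azetine with a group at position 3. The level is ωB97M-V/def2-TZVP//B3LYP-D3(BJ)/def2-SVP in the gas phase, the energies are electronic, and a barrier counts from the minimum at the reactant end of the path. On the card the middle eight tenths of the barriers run from 27.8 kcal/mol to 36.4 kcal/mol, around a median of 33.6 kcal/mol. With each member left out in turn, the median of the others misses its barrier by 2.9 kcal/mol on the mean and comes within two kcal/mol for 41% of them. This reaction's own estimate, made without it, is 33.4 kcal/mol. The calculation gives a barrier of 35.4 kcal/mol. Among the card's barriers this one lies inside the span that holds eight of ten. The estimate is 2.0 kcal/mol too low; this miss is smaller than the card's mean error, 2.9 kcal/mol. At the saddle point, for C2-C7 the card's middle eight tenths run from 2.08 Å to 2.12 Å, the card's estimate is 2.10 Å, the calculated length 2.10 Å. The saddle point is central, judged by how far the bond changes have come.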